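`C/[N+:3]([CH2-:2])=[CH:7]/C#N.C1CC1[CH:9]=[CH2:6]>>C[N:3]1[CH2:2][CH2:6][C@@H:9](C2CC2)[C@@H:7]1C#N`

`C/[N+:3]([CH2-:2])=[CH:7]/C#N.FC(F)(F)[CH:9]=[CH2:6]>>C[N:3]1[CH2:2][CH2:6][C@H:9](C(F)(F)F)[C@H:7]1C#N`

Taken from left to right as drawn, the one reaction is a 1,3-dipolar cycloaddition of an azomethine ylide to an alkene and so is the other.

One group separates the cyclopropyl member from the trifluoromethyl member: C9 of the alkene carries a cyclopropyl group in the one and a trifluoromethyl group in the other. The left-hand side of each member holds two molecules. One is the same azomethine ylide in both members, an open chain of C2, N3 and C7 with a formal negative charge on the methylene carbon C2, a formal positive charge on N3 and a carbon-nitrogen double bond to C7, which bears the cyano group. The other is the alkene, whose double bond joins C9 to the methylene end C6. The right-hand side of each member is one neutral molecule, a five-membered ring of N3, C2, C6, C9 and C7. It has two bonds that the left-hand side lacks, C7-C9 and C2-C6. The formal charges are gone, the carbon-nitrogen double bond is now a single bond, and C9-C6 drops to a single bond. The changed group stands directly on C9 on both sides, an atom whose bonds change: on the left at one end of the alkene double bond, on the right on a ring atom bonded to C7 through the new bond.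

Reaction energies are ranked with their signs, the more negative being the lower, and not ranked at 1.0 kcal/mol or less apart; a reaction energy is, for both members, the difference between the separate, relaxed molecules of the two sides, left-hand side subtracted from right-hand side; neither the kind of energy nor the level changes: each number is an electronic reaction energy at B3LYP-D3(BJ)/def2-SVP; structures are not part of the comparison: reactants and products are the gas-phase ones in both media.

The cyclopropyl member has a reaction energy of -57.1 kcal/mol in the gas phase, the trifluoromethyl member one of -59.8 kcal/mol; the two differ by 2.7 kcal/mol, with the trifluoromethyl member the lower.

For the reaction energy in a conductor-like polarizable continuum model of acetonitrile the calculation returns -51.4 kcal/mol for the cyclopropyl member and -54.6 kcal/mol for the trifluoromethyl member; the difference comes to 3.2 kcal/mol, and the lower value belongs to the trifluoromethyl member.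

On paper, the trifluoromethyl member's reaction forwards and the cyclopropyl member's backwards add up to an exchange, whose energy is the trifluoromethyl member's reaction energy less the cyclopropyl member's.

On going from the gas phase to the conductor-like model of acetonitrile the reaction energy of the cyclopropyl member shifts by +5.7 kcal/mol, the one of the trifluoromethyl member by +5.2 kcal/mol; the difference between the two changes by 0.5 kcal/mol, from -2.7 kcal/mol to -3.2 kcal/mol.

For 381 pairs from 354 reactions of the class, 0.5 kcal/mol is the median size of a difference's change, 4.3 kcal/mol that of a reaction energy's shift; in eight pairs out of ten the change is 1.0 kcal/mol or less; a lower member is named in the gas phase in 298 pairs; in the conductor-like model of acetonitrile that member stays lower in 280, gives way in none, and the call is too close in 18; this pair is part of that count.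

Given a further pair from this class, no correction is applied: the difference in the gas phase is taken over in the conductor-like model of acetonitrile, and eight times out of ten that misses by 1.0 kcal/mol or less; of the 298 ranked pairs the ranking survives in 280; one reaction energy alone shifts by 4.3 kcal/mol in the median, at least double the 0.5 kcal/mol of a difference; whether the continuum model is right in itself, these counts do not say.

In this pair the difference changes by 0.5 kcal/mol, within the rule's 1.0 kcal/mol; the ranking is the same both times: the trifluoromethyl member lies lower in the gas phase and in the conductor-like model of acetonitrile.

How often such an estimate holds was counted on some computed cases of the class; for further cases it may hold less often.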